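`C/[CH:2]=[CH:10]/CO.C[C:4](=[O:9])[O:8][OH:5]`

Bonds made and broken in this step: C2-O5 forms and C10-O5 forms, O5-O8 breaks, O5-H5 breaks, H5-O9 forms. The whole thing as drawn is `C/[CH:2]=[CH:10]/CO.C[C:4](=[O:9])[O:8][OH:5]>>C[C@@H:2]1[C@@H:10](CO)[O:5]1.C[C:4]([OH:9])=[O:8]`.

Reading the structures: the alkene `C/[CH:2]=[CH:10]/CO` has C2 carrying a methyl group and C10 carrying the hydroxymethyl group. The peracid `C[C:4](=[O:9])[O:8][OH:5]` has O5 at the end of the chain, bonded to O8 on one side and to H5 on the other. O5 is handed over to both alkene carbons, which gives the three-membered ring of `C[C@@H:2]1[C@@H:10](CO)[O:5]1`. C2-C10 drops to a single bond. H5 moves across to O9, the oxygen drawn as the carbonyl oxygen. In the acid `C[C:4]([OH:9])=[O:8]` the roles of the two oxygens on C4 are swapped: O8-C4 rises to a double bond and C4-O9 drops to a single bond.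

The saddle point and the minima on both sides were optimised at B3LYP-D3(BJ)/def2-SVP, in the gas phase. Every other level here is a single point on those geometries. Convention for my own later use: energies are given in electronic energy at B3LYP-D3(BJ)/def2-SVP in the gas phase, unless something else is named, and a barrier is counted from the separated molecules.

Questions to keep open. How high is the barrier at the geometry's own level? What does each of the other levels do to it? How is the reaction energy affected?

Shifts, taken level by level. Keeping the same hybrid, going from B3LYP-D3(BJ)/def2-SVP to B3LYP/6-31G(d)//B3LYP-D3(BJ)/def2-SVP, in electronic energy in the gas phase, raises the barrier, counted from the separated molecules, by 3.2 kcal/mol (this shift includes the effect of dropping the dispersion correction). With the dispersion term kept in, going from B3LYP-D3(BJ)/def2-SVP to B3LYP-D3(BJ)/6-31G(d)//B3LYP-D3(BJ)/def2-SVP, in electronic energy in the gas phase, lowers the barrier, counted from the separated molecules, by 1.4 kcal/mol. Next in my list, going from B3LYP-D3(BJ)/def2-SVP to PBE0-D3(BJ)/def2-SVP//B3LYP-D3(BJ)/def2-SVP, in electronic energy in the gas phase, raises the barrier, counted from the separated molecules, by 3.7 kcal/mol. Then going from B3LYP-D3(BJ)/def2-SVP to M06-2X/def2-TZVP//B3LYP-D3(BJ)/def2-SVP, in electronic energy in the gas phase, raises the barrier, counted from the separated molecules, by 16.4 kcal/mol. Finally, going from B3LYP-D3(BJ)/def2-SVP to ωB97X-D/6-311+G(d,p)//B3LYP-D3(BJ)/def2-SVP, in electronic energy in the gas phase, raises the barrier, counted from the separated molecules, by 9.3 kcal/mol.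

Now the barriers themselves: the barrier in electronic energy above the separated molecules in the gas phase, always with the saddle point and the minima on both sides as optimised at B3LYP-D3(BJ)/def2-SVP, comes to 6.9 kcal/mol at B3LYP-D3(BJ)/def2-SVP, 10.1 kcal/mol at B3LYP/6-31G(d), 5.5 kcal/mol at B3LYP-D3(BJ)/6-31G(d), 23.4 kcal/mol at M06-2X/def2-TZVP, 10.6 kcal/mol at PBE0-D3(BJ)/def2-SVP and 16.2 kcal/mol at ωB97X-D/6-311+G(d,p).

Reaction energies, same order of levels. The geometry's own level has a -52.5 kcal/mol reaction energy in electronic energy between the separate, relaxed molecules of the two sides at B3LYP-D3(BJ)/def2-SVP in the gas phase. The single points give a -50.9 kcal/mol reaction energy in electronic energy between the separate, relaxed molecules of the two sides at B3LYP/6-31G(d)//B3LYP-D3(BJ)/def2-SVP in the gas phase and a -51.0 kcal/mol reaction energy in electronic energy between the separate, relaxed molecules of the two sides at B3LYP-D3(BJ)/6-31G(d)//B3LYP-D3(BJ)/def2-SVP in the gas phase. After that comes a -57.6 kcal/mol reaction energy in electronic energy between the separate, relaxed molecules of the two sides at PBE0-D3(BJ)/def2-SVP//B3LYP-D3(BJ)/def2-SVP in the gas phase. The remaining two entries are a -57.1 kcal/mol reaction energy in electronic energy between the separate, relaxed molecules of the two sides at M06-2X/def2-TZVP//B3LYP-D3(BJ)/def2-SVP in the gas phase and a -56.3 kcal/mol reaction energy in electronic energy between the separate, relaxed molecules of the two sides at ωB97X-D/6-311+G(d,p)//B3LYP-D3(BJ)/def2-SVP in the gas phase. Outside that comparison, ωB97M-V/def2-TZVP, which benchmarks usually find more accurate, gives this step a barrier of 19.4 kcal/mol on the same geometries.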